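The forecaster had before it two drawn molecules, the list of bonds that change, and the question; it had no geometry, no energy and no bond order from any calculation. As for the two molecules, partner A is `C/[CH:1]=[C:5](/[CH3:9])N`, which bears C1, H9, C5 and C9, and partner B is `C/[CH:2]=[N:8]/C`, which bears C2 and N8. Read off the drawings, C1 and C5 share a double bond, C5 carries an amino group and the methyl carbon C9, and H9 sits on C9. In the other molecule C2 and N8 share a double bond. On the way to `[CH2:9]=[C:5](N)[CH:1](C)[CH:2](C)[NH:8]C` the bond C2-C1 forms, N8-H9 forms and C9-H9 breaks. The reacting atoms make up a ring of six at the transition state.

From these drawings the forecaster reasoned toward a barrier by weighing two things. It reasoned that the imine would be only a moderate partner and that breaking a carbon-hydrogen bond of a plain methyl group would cost energy. Against this, the forecaster argued that the amino group on C5 should push electron density toward C1, and that N8 should become a good acceptor for H9 once C2 takes up density. The barrier was therefore expected to lie below that of an all-hydrocarbon analogue, yet it was not expected to be very low. For the migrating hydrogen the forecaster pictured a roughly symmetric placement between C9 and N8. It thought that the distance to nitrogen should be the shorter of the two, since the forecaster judged nitrogen-hydrogen bonds to be shorter than carbon-hydrogen bonds at equal degree of formation. With the carbon-carbon bond partly made and the hydrogen midway, the transition state was expected to be central.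

The geometry comes first. The optimised saddle point has a single imaginary frequency of 1509i cm-1, and it places C2-C1 at 2.12 Å at the transition state. The departing hydrogen starts from C9-H9 at 1.10 Å at the reactant end of the path, and the saddle point shows C9-H9 at 1.37 Å at the transition state. The forecast of 1.36 Å for C9-H9 came out 0.01 Å too short, which counts as a hit. On the acceptor side the same structure has N8-H9 at 1.34 Å. For this distance, the forecast of 1.33 Å for N8-H9 came out 0.01 Å too short, which counts as a hit.

How far have the bonds come? A convention is needed here: charges are IAO charges and bond orders are Wiberg bond orders in the IAO basis, at B3LYP-D3(BJ)/def2-SVP. By this count, C2-C1 has made 48% of its change in bond order at the transition state, and N8-H9 has made 47% of its change in bond order. For the breaking bond, C9-H9 has made 50% of its change in bond order. As to the place of the saddle point along the path, the blind forecast that the transition state would be central holds: this is a central transition state.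

The energy remains, and its convention is this: the level is ωB97M-V/def2-TZVP//B3LYP-D3(BJ)/def2-SVP in the gas phase and the energies are given in electronic energy, unless something else is named; a barrier is counted from the separated molecules. With the saddle point and the minima on both sides kept as optimised at B3LYP-D3(BJ)/def2-SVP, the barrier in electronic energy above the separated molecules in the gas phase comes to 21.7 kcal/mol at B3LYP-D3(BJ)/def2-SVP, 29.2 kcal/mol at M06-2X/def2-TZVP and 30.3 kcal/mol at ωB97M-V/def2-TZVP. The blind forecast of 27.0 kcal/mol for the barrier in electronic energy above the separated molecules at ωB97M-V/def2-TZVP//B3LYP-D3(BJ)/def2-SVP in the gas phase came out 3.3 kcal/mol too low.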